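The forecaster had before it the drawn structures, the list of bonds that change, the level of theory and the medium. It had no energy, no optimised geometry and no bond order. The reactant is `[H]/N=[C:9](\[CH:3]=O)[C:2](N)=O`, in which the imine carbon C9 carries a formyl group at C3 and a primary amide group at C2. The products are `NC=O` and `N=C=C=O`. Written with labels, the step is `[H]/N=[C:9](\[CH:3]=O)[C:2](N)=O>>N[CH:2]=O.N=[C:9]=[C:3]=O`. The formyl hydrogen H3 leaves C3 and arrives at C2, and the link between C2 and C9 is given up, so the molecule parts into two fragments. The reacting atoms C2, C9, C3 and H3 make up a ring of four atoms at the transition state.

From these structures the forecaster reasoned that a hydrogen shift across a ring this small should be costly. It argued that the hydrogen would have to bridge two carbons whose hybridisation changes during the transfer, though in fact only one of them, C3, ends up rehybridised, as C2 is trigonal both before and after. The forecaster thought that some relief would come from the cumulated pi bonding that develops in the fragment built from C9 and C3. In the forecaster's view the amide nitrogen would make C2 a poorer acceptor for the hydrogen, while it would stabilise the amide product. Weighing these points, it expected a barrier toward the upper end of what thermal fragmentations of this type would show. For the geometry, the forecaster pictured C2-C9 as stretched beyond a single bond yet still uncleaved. The hydrogen was expected to stand roughly midway between its two carbons, which would leave the new bond to C2 visibly longer than a finished one. The forecaster assumed that cleavage and hydrogen transfer would progress jointly and that the energies of the two ends of the path would differ only slightly, so it expected a central transition state.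

The geometry comes before the energy. In the optimised reactant the calculation has C2-C9 at 1.52 Å at the reactant end of the path and C3-H3 at 1.11 Å. At the saddle point the carbon-carbon contact appears as C2-C9 at 2.47 Å at the transition state. On this distance, the forecast of 1.95 Å for C2-C9 is 0.52 Å shorter than the calculated value. The migrating hydrogen is found with C3-H3 at 1.28 Å and C2-H3 at 1.51 Å. The forecast of 1.45 Å for C2-H3 is 0.06 Å shorter than the calculated value and counts as a hit. Once the transfer is complete, the optimised formamide has C2-H3 at 1.12 Å at the product end of the path.

How far each bond has changed is a matter of bond orders; by bond order is meant the Wiberg bond order in the IAO basis, by charge the IAO charge, at B3LYP-D3(BJ)/def2-SVP. The saddle point shows C2-C9 with a bond order of 0.17 at the transition state, C3-H3 with a bond order of 0.53 and C2-H3 with a bond order of 0.30. The bond that stays within the cumulene fragment is found as C9-C3 with a bond order of 1.25. Expressed as progress, C2-C9 stands at 82% of its change in bond order, whereas C3-H3 stands at 41% of its change in bond order and C2-H3 stands at 34% of its change in bond order. In the sequence of events along the path C2-H3 lags behind C2-C9, and along the path C3-H3 lags behind C2-C9. The path has a single stage. On average the three forming and breaking bonds stand at 52% of their change in bond order at the transition state. As to where the saddle point lies on the path, the blind forecast that the transition state would be central holds: the transition state is central.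

The energies remain, and for them a convention is needed: energies are given in electronic energy at ωB97M-V/def2-TZVP//B3LYP-D3(BJ)/def2-SVP in the gas phase, unless something else is named, and a barrier is counted from the minimum at the reactant end of the path. The computed profile has a 57.8 kcal/mol reaction energy in electronic energy between the minima at the two ends of the path at ωB97M-V/def2-TZVP//B3LYP-D3(BJ)/def2-SVP in the gas phase. At this level the two ends of the path lie further apart in energy than the forecaster had assumed. The climb to the four-membered saddle point is a barrier in electronic energy above the minimum at the reactant end of the path at ωB97M-V/def2-TZVP//B3LYP-D3(BJ)/def2-SVP in the gas phase that comes to 92.8 kcal/mol. For this quantity, the blind forecast of 58.0 kcal/mol for the barrier in electronic energy above the minimum at the reactant end of the path at ωB97M-V/def2-TZVP//B3LYP-D3(BJ)/def2-SVP in the gas phase lies 34.8 kcal/mol under the calculated value.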